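Let us begin with what the forecaster could see: the structures, the list of bonds that change, the level and the medium, and what was asked. It could see no energy, no distance and no bond order from the calculation. We put the same drawing on the board: `CS[C@@H]1[C@@H](C)[C@@H:9]2[CH:4]=[N:7][C@H:3]1[N:2]=[N:8]2>>CS[C@@H]1[C@@H](C)[CH:9]=[CH:4][N:7]=[CH:3]1.[N:8]#[N:2]`. As drawn, from left to right, this step is a retro-Diels-Alder loss of dinitrogen from the bridged adduct of an azine and an alkene or allene.

Let us walk round the left-hand structure before anything moves. C9 and C3 are the bridgehead carbons, and three short bridges tie them to each other. One bridge is the nitrogen pair N8 and N2, joined by a double bond. The second is C4 and N7, also joined by a double bond. The third is a pair of saturated carbons: the one bearing the methyl group sits on C9, and the one bearing the methylthio group sits on C3. Two bonds break, C9-N8 and N2-C3. The nitrogen pair leaves, and N8-N2 becomes the triple bond of dinitrogen. In the six-membered ring that stays behind, C9-C4 rises to a double bond, C3-N7 rises to a double bond and N7-C4 drops to a single bond. The two saturated carbons keep their groups. All of that comes straight from the drawing. It leaves open how far each bond has stretched at the saddle point, how far the bond orders have moved there, and how high the climb is.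

We take the forecaster's reasoning on these questions next. The forecaster reasoned that the step should release a great deal of energy because of the great stability of the triple bond in dinitrogen. It concluded that the transition state would be early, with both breaking bonds stretched only moderately beyond their equilibrium length. The forecaster argued that the two bonds would stretch unequally. The forecaster reasoned that the lone pair on N7 should help C3 as N2-C3 lengthened. It expected the new double bond between C9 and C4 to gain less assistance. It therefore expected N2-C3 to be the longer of the two at the transition state. On the height of the climb, the forecaster reasoned that the preorganised bicycle and the conjugated product should lower the cost. It thought that the new ring would offer no extra driving force at the transition state.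

Now we turn to the calculation, which locates the saddle point with a single imaginary frequency of 506i cm-1. C9-N8 makes up 55% of the stretching of the two breaking bonds in the imaginary mode, and N2-C3 makes up 45% of the stretching of the two breaking bonds in the imaginary mode. We start the distances from the bicycle, which has a C9-N8 distance of 1.51 Å at the reactant end of the path and an N2-C3 distance of 1.51 Å. At the saddle point we find a C9-N8 distance of 1.84 Å at the transition state. The forecast of 2.02 Å for C9-N8 proved 0.18 Å too long. The second breaking bond stands at an N2-C3 distance of 1.80 Å. The forecast of 2.12 Å for N2-C3 proved 0.32 Å too long. C9-N8 at the transition state, 1.84 Å, is longer than N2-C3, 1.80 Å.

How far have these two bonds come? For that question we turn to bond orders: bond orders are Wiberg bond orders in the IAO basis and charges are IAO charges, at B3LYP-D3(BJ)/def2-SVP. The optimised saddle point has C9-N8 with a bond order of 0.57 at the transition state and N2-C3 with a bond order of 0.58. C9-N8 has made 39% of its change in bond order, and N2-C3 has made 37% of its change in bond order. On average the two breaking bonds stand at 38% of their change in bond order. The blind forecast that the transition state would be early holds: this is an early transition state.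

Around the ring we find C9-C4 with a bond order of 1.25 at the transition state, C3-N7 with a bond order of 1.26 and N7-C4 with a bond order of 1.58. The departing nitrogen pair has N8-N2 with a bond order of 2.33.

How do the two breaking bonds share the work? At the transition state, C9-N8 and N2-C3 are about equally far along, with a synchronicity of 0.98 at the transition state. Along the path C9-N8 and N2-C3 change together, and along the path the bonds change in one stage.

That leaves the energies for the end of the board: unless something else is named, an energy here is an electronic energy at PBE0-D3(BJ)/def2-TZVP on geometries from B3LYP-D3(BJ)/def2-SVP in the gas phase and a barrier is counted from the minimum at the reactant end of the path. For the whole step we write down a reaction energy that comes to -29.5 kcal/mol in electronic energy between the minima at the two ends of the path at PBE0-D3(BJ)/def2-TZVP//B3LYP-D3(BJ)/def2-SVP in the gas phase. The climb to the saddle point comes out as a barrier of 9.5 kcal/mol in electronic energy above the minimum at the reactant end of the path at PBE0-D3(BJ)/def2-TZVP//B3LYP-D3(BJ)/def2-SVP in the gas phase. The blind forecast of 27.0 kcal/mol for the barrier in electronic energy above the minimum at the reactant end of the path at PBE0-D3(BJ)/def2-TZVP//B3LYP-D3(BJ)/def2-SVP in the gas phase proved 17.5 kcal/mol too high. On the same geometries the more reliable ωB97M-V/def2-TZVP gives this step a reaction energy of -36.6 kcal/mol.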